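`O=[C:6]1[CH2:4][C@H:5](c2c(F)c(F)c(F)c(F)c2F)[O:9]1>>O=[C:6]=[O:9].Fc1c(F)c(F)c([CH:5]=[CH2:4])c(F)c1F`

`CCC[C@H:5]1[CH2:4][C:6](=O)[O:9]1>>CCC[CH:5]=[CH2:4].O=[C:6]=[O:9]`

The pair shown is made of two reactions of a single class: from left to right as drawn, a loss of carbon dioxide from a beta-lactone ([2+2] cycloreversion to an alkene) each time.

The single change between the two structures is the group on C5: the pentafluorophenyl member has a pentafluorophenyl ring there, bonded through one of its ring carbons, and the propyl member has a straight propyl chain, bonded through its end carbon. On the left-hand side of each reaction stands one molecule, built around a four-membered ring of three carbons and one oxygen, with a carbonyl oxygen outside the ring. Going round that ring, C4 is a methylene carbon, C5 carries one hydrogen and the varied group, O9 is the ring oxygen, and C6 is the carbonyl carbon. On the right-hand side stand two molecules. One is carbon dioxide, made up of C6, O9 and the carbonyl oxygen. The other is an alkene with C4 as its methylene end and C5 as the carbon that carries the varied group. Two bonds break, C4-C6 and C5-O9, and the ring is gone. C4-C5 rises to a double bond, and O9-C6 rises to a double bond. In both members the varied group sits directly on C5, an atom whose bonds change: on the left-hand side C5 is a ring carbon bonded to O9 and C4, and on the right-hand side it is an alkene carbon double-bonded to C4.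

The same structures, optimised at B3LYP-D3(BJ)/def2-SVP, are used for both kinds of energy, and the harmonic frequencies come from that level; the reaction energies compared come from the single level B3LYP-D3(BJ)/def2-SVP, for the gas phase; for both members the reaction energy is taken between the separate, relaxed molecules of the two sides, right-hand side less left-hand side; lower means more negative or less positive, and a lower member is named only where the two differ by more than 1.0 kcal/mol; each free energy is that of ideal gases at 1 atm and 298.15 K; one molecule ends as two in both reactions: translation and rotation are gained at the cost of vibration, a gain of entropy that the free energy counts and the electronic energy does not. In electronic energy, -13.0 kcal/mol is computed as the reaction energy of the pentafluorophenyl member, -6.9 kcal/mol as that of the propyl member; the difference comes to 6.1 kcal/mol, and the lower value belongs to the pentafluorophenyl member. The pentafluorophenyl member has a reaction energy of -26.8 kcal/mol in free energy, the propyl member one of -20.8 kcal/mol; the difference comes to 6.0 kcal/mol, and the lower value belongs to the pentafluorophenyl member. On paper, the propyl member's reaction forwards and the pentafluorophenyl member's backwards add up to an exchange, whose energy is the propyl member's reaction energy less the pentafluorophenyl member's. On going from electronic energy to free energy the reaction energy of the pentafluorophenyl member shifts by -13.8 kcal/mol, the one of the propyl member by -13.9 kcal/mol; the difference reads +6.1 kcal/mol in electronic energy and +6.0 kcal/mol in free energy and so changes by 0.1 kcal/mol. For this class the count runs over 196 pairs, which draw on 106 reactions: signs aside, the median is 13.7 kcal/mol for a reaction energy's shift and 0.4 kcal/mol for a difference's change, and 0.7 kcal/mol bounds the change in eight pairs out of ten; a lower member is named in electronic energy in 140 pairs; in free energy that member stays lower in 133, gives way in none, and the call is too close in 7; this pair is part of that count. For one more pair from the class, the difference in free energy can be put equal to the one in electronic energy, a rule that is off by 0.7 kcal/mol or less eight times out of ten; the lower member stays the lower in 133 of 140 pairs that can be ranked; single reaction energies are shifted at least twice as much, 13.7 kcal/mol against 0.4 kcal/mol in the median; the counts compare one setting with the other and give no verdict on the harmonic treatment. Carried over unchanged, this pair's difference would be off by 0.1 kcal/mol, within the 0.7 kcal/mol allowed; the pentafluorophenyl member stays the lower member, in electronic energy and in free energy.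

How often such an estimate holds was counted on some computed cases of the class; for further cases it may hold less often.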